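`c1c(ccc(c1)-c1cc(-c2ccccc2)on1)O[CH2:7][N:4]1[CH2:5][CH2:3][N:8]([CH2:6][CH2:1]1)[CH3:2]`

The groups next to the moving part are the methylene C7 on N4, which leads through an oxygen to a benzene ring, and the methyl C2 on N8, as the drawing displays: `c1c(ccc(c1)-c1cc(-c2ccccc2)on1)O[CH2:7][N:4]1[CH2:5][CH2:3][N:8]([CH2:6][CH2:1]1)[CH3:2]` Beyond the oxygen, that benzene ring carries an isoxazole, and the isoxazole carries a terminal phenyl ring. The ring atoms run N4, C1, C6, N8, C3, C5 and back to N4, with N4 and N8 facing each other across the ring, and the moving part covers all of them. The motion is a piperazine ring moving out of its chair. In the chair, C7 on N4 is equatorial and C2 on N8 is equatorial. A neural network potential named OrbMol v2 yielded the energies and geometries.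

The forecaster took the carbocyclic ring as the baseline and reasoned that, to leave the chair, the ring had to cross a half-chair-like region where torsions about C3-C5, C1-C6 and their neighbours approached eclipsing, and that this torsional strain set the barrier. The forecaster judged that the shorter carbon-nitrogen bonds and the lone pairs standing in for hydrogens roughly cancelled, leaving the barrier near the carbocyclic one. It treated the methyl C2 as a small group contributing little and the distant phenyl-isoxazole unit as a spectator. It gave more weight to C7, whose oxygen could accept donation from the axial lone pair on N4 in the chair when the side chain was suitably rotated. It reasoned that the twist-boat distorted N4 but let C7 rotate, so most of that stabilisation survived at a small penalty. Finally, it placed the twist-boat clearly above the chair, as that form kept some torsional strain and put the nitrogen lone pairs in a less favourable relationship.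

The ring begins as a chair and finishes as a twist-boat. The zero is the starting form, in gas-phase electronic energy. The ring meets a barrier of 13.9 kcal/mol. A single initial conformer stands behind the barrier. The forecast of 10.5 kcal/mol for the barrier turned out 3.4 kcal/mol too low. The end lies 8.6 kcal/mol above the start. The guess of 5.8 kcal/mol for end minus start ended up 2.8 kcal/mol too low. The twist-boat faces a barrier of 5.3 kcal/mol for the way back. The potential mimics ωB97M-V/def2-TZVPD. The geometry along the path completes the answer. The total pucker of the ring reads 0.60 Å at the saddle, against 0.58 Å in the chair and 0.74 Å in the twist-boat. The sum of the three bond angles at N4 reads 334° in the transition state, against about 335° in the chair and about 340° in the twist-boat. This is the first leg of a ring inversion; the way on to the other chair was not computed.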